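The bonds to account for in `CO[C@@H:8]1[C:5](=O)[CH:6]=[C:9]1Oc1ccccc1>>CO/[CH:8]=[C:9](/Oc1ccccc1)[CH:6]=[C:5]=O` are these: C5-C8 breaks, and no new bond forms. Around the broken bond the drawing rearranges in the same step: C5-C6 rises to a double bond, C9-C8 rises to a double bond, and C6-C9 drops to a single bond. C8 carries the methoxy group and C9 the phenoxy group, and both groups stay on those atoms in `CO/[CH:8]=[C:9](\[CH:6]=[C:5]=O)Oc1ccccc1`, while C5 keeps its oxygen. As drawn, from left to right, this step is an electrocyclic ring opening of a cyclobutenone to a vinylketene.

With the bonds settled, what does the step cost? One saddle point can have several correct answers, and each depends on the kind of energy, the zero, the level and the medium. So these have to be fixed before a number means anything. Unless something else is named, an energy here is an electronic energy at ωB97M-V/def2-TZVP on geometries from B3LYP-D3(BJ)/def2-SVP in the gas phase, and a barrier is counted from the reactant at its lowest located minimum. On that footing, the calculation gives a barrier in electronic energy above the reactant at its lowest located minimum at ωB97M-V/def2-TZVP//B3LYP-D3(BJ)/def2-SVP in the gas phase that comes to 33.3 kcal/mol.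

From where else can the climb be counted? The path has a minimum of its own at the reactant end, and this is a second starting point. The saddle point also carries a barrier in electronic energy above the minimum at the reactant end of the path at ωB97M-V/def2-TZVP//B3LYP-D3(BJ)/def2-SVP in the gas phase that comes to 34.3 kcal/mol.

What happens when the structures stay as they are and the energy alone is evaluated anew? Keeping the structures of the saddle point and of the minima on both sides as B3LYP-D3(BJ)/def2-SVP gave them, the barrier in electronic energy above the reactant at its lowest located minimum in the gas phase is 30.9 kcal/mol at B3LYP-D3(BJ)/def2-SVP, 31.0 kcal/mol at B3LYP/6-31G(d), 34.3 kcal/mol at ωB97X-D/6-311+G(d,p) and 33.3 kcal/mol at ωB97M-V/def2-TZVP.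

How far does each level stand from the one that supplied the geometries? Taking the levels in turn, from B3LYP-D3(BJ)/def2-SVP to B3LYP/6-31G(d)//B3LYP-D3(BJ)/def2-SVP the barrier, counted from the reactant at its lowest located minimum, moves by 0.1 kcal/mol, which counts as about the same; both barriers are in electronic energy in the gas phase. Next, from B3LYP-D3(BJ)/def2-SVP to ωB97X-D/6-311+G(d,p)//B3LYP-D3(BJ)/def2-SVP the barrier, counted from the reactant at its lowest located minimum, rises by 3.4 kcal/mol; both barriers are in electronic energy in the gas phase.

Does a continuum medium move the count? Two solvents enter, each through two continuum models. For the first solvent, going from the gas phase to a conductor-like polarizable continuum model of acetonitrile at B3LYP-D3(BJ)/def2-SVP, in electronic energy, moves the barrier, counted from the reactant at its lowest located minimum, by 0.5 kcal/mol, which counts as about the same, and going from the gas phase to the SMD (solvation model based on density) continuum model of acetonitrile at B3LYP-D3(BJ)/def2-SVP, in electronic energy, moves the barrier, counted from the reactant at its lowest located minimum, by 0.9 kcal/mol, which counts as about the same. For the second solvent, going from the gas phase to a conductor-like polarizable continuum model of toluene at B3LYP-D3(BJ)/def2-SVP, in electronic energy, moves the barrier, counted from the reactant at its lowest located minimum, by 0.2 kcal/mol, which counts as about the same, and going from the gas phase to the SMD (solvation model based on density) continuum model of toluene at B3LYP-D3(BJ)/def2-SVP, in electronic energy, moves the barrier, counted from the reactant at its lowest located minimum, by 0.8 kcal/mol, which counts as about the same.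

Where does the step end, once the open chain has formed? The calculation has a reaction energy in electronic energy between the minima at the two ends of the path at B3LYP-D3(BJ)/def2-SVP in the gas phase that comes to -2.4 kcal/mol. The step closes with a reaction energy in electronic energy between the minima at the two ends of the path at ωB97M-V/def2-TZVP//B3LYP-D3(BJ)/def2-SVP in the gas phase that comes to 1.9 kcal/mol.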